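Bonds to make and break in `Cc1ccc(/[N:2]=[CH:4]/[CH:3]=[N+:1]=[N-:9])cc1>>Cc1ccc(-[n:2]2[cH:4][cH:3][n:1][n:9]2)cc1`: one to make, N2-N9, and none drawn as breaking.

The step drawn here, read from left to right, is a ring closure of an alpha-diazoimine to a 1,2,3-triazole.

Reactant, read along the chain, as a note for later. A para-tolyl group sits on N2, the imine nitrogen, and the methyl of that group stands para to N2. N2 is double-bonded to C4. C4 carries one hydrogen and a single bond to C3. C3 also carries one hydrogen, and its remaining bond is the double bond to N1, the inner nitrogen of the diazo group. N1 bears the formal plus charge. N9, the terminal nitrogen, bears the formal minus charge and has no substituent. The molecule is neutral overall. N2 and N9 are the two ends of this chain, with C4, C3 and N1 between them, and those ends are the atoms that have to bond.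

Closing N2-N9 joins them. N2-C4 and C3-N1 drop to single bonds, and C4-C3 rises to a double bond. New in the product, `Cc1ccc(-[n:2]2[cH:4][cH:3][n:1][n:9]2)cc1`, is a five-membered ring holding all five of those atoms, with no formal charges left. N2 now bears the tolyl group, C4 and N9, and N9 is bonded to two nitrogens.

Both barriers count from the minimum at the reactant end of the path, at B3LYP-D3(BJ)/def2-SVP, with geometries and harmonic frequencies of that level, as an ideal gas at 298.15 K and 1 atm; in this class one molecule passes through the saddle point. To the electronic barrier are added the changes in zero-point energy and thermal enthalpy and the entropy term, which is minus the temperature times the change in entropy. This step's barrier: 7.2 kcal/mol in electronic energy, 8.0 kcal/mol in free energy; the correction is +0.8 kcal/mol. One molecule keeps its translation and nearly all its rotation: the entropy term alone comes to +1.4 kcal/mol. In the 38 steps counted for this class the median correction is +0.8 kcal/mol, four in five from +0.2 kcal/mol to +1.1 kcal/mol; this step's correction lies inside that range. Adding 0.8 kcal/mol to the electronic barrier of each of these steps gave the one in free energy to within 0.6 kcal/mol in at least four cases in five: the margin to keep. For this step the sum is 8.0 kcal/mol, the computed barrier 8.0 kcal/mol: a gap of 0.0 kcal/mol, inside the margin.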